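`CO[C@@H:3]1[C:2](=O)[CH:9]=[C:8]1O[Si](C)(C)C>>CO/[CH:3]=[C:8](/O[Si](C)(C)C)[CH:9]=[C:2]=O`

`CO[C@@H:3]1[C:2](=O)[CH:9]=[C:8]1c1ccc(Cl)cc1>>CO/[CH:3]=[C:8](/c1ccc(Cl)cc1)[CH:9]=[C:2]=O`

Taken from left to right as drawn, the one reaction is an electrocyclic ring opening of a cyclobutenone to a vinylketene and so is the other.

Same in the trimethylsiloxy member and the 4-chlorophenyl member: the left-hand side is a four-membered carbon ring with a ketone and a methoxy group, and the right-hand side is an open chain ending in a ketene. Going round the ring, C2 carries the carbonyl oxygen, C3 the methoxy group and a hydrogen, C9 a hydrogen, and C8 the group that differs. C2-C3 breaks, which opens the ring. The right-hand side joins no pair of atoms that was unbonded on the left; its chain runs C3, C8, C9, C2. C8-C3 rises to a double bond. C2-C9 rises to a double bond as well, and C9-C8 drops to a single bond. The one group that differs stands on C8: the trimethylsiloxy member has a trimethylsiloxy group there, attached through its oxygen, and the 4-chlorophenyl member has a 4-chlorophenyl group, attached through a ring carbon. On both sides the group sits directly on C8, an atom whose bonds change, and it is next to C3 and C9. C2, bonded to C8 on neither side, is further off.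

One definition serves both members: right-hand side less left-hand side, taken between the reactant and the product, each at its lowest located minimum; a difference of 1.0 kcal/mol or less is too close to call; above that, the lower reaction energy is the more negative or less positive one; what is compared throughout is the reaction energy at B3LYP-D3(BJ)/def2-SVP in the gas phase; reactants and products keep the structures optimised at B3LYP-D3(BJ)/def2-SVP, where their harmonic frequencies are computed as well; in the zero-point-corrected energy each molecule's electronic energy is raised by the zero-point energy of its harmonic vibrations.

In electronic energy, 3.7 kcal/mol is computed as the reaction energy of the trimethylsiloxy member, -3.4 kcal/mol as that of the 4-chlorophenyl member; the two differ by 7.1 kcal/mol, with the 4-chlorophenyl member the lower.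

The trimethylsiloxy member has a reaction energy of 2.2 kcal/mol in the zero-point-corrected energy, the 4-chlorophenyl member one of -4.7 kcal/mol; the two differ by 6.9 kcal/mol, with the 4-chlorophenyl member the lower.

Subtracting the trimethylsiloxy member's reaction energy from the 4-chlorophenyl member's gives the energy of a formal exchange: the 4-chlorophenyl member's reaction forwards, the trimethylsiloxy member's backwards.

The trimethylsiloxy member's reaction energy shifts by -1.5 kcal/mol between electronic energy and the zero-point-corrected energy; the 4-chlorophenyl member's shifts by -1.3 kcal/mol; the difference reads -7.1 kcal/mol in electronic energy and -6.9 kcal/mol in the zero-point-corrected energy and so changes by 0.2 kcal/mol.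

The count for this class covers 275 pairs built from 256 reactions: signs aside, the median is 1.1 kcal/mol for a reaction energy's shift and 0.2 kcal/mol for a difference's change, and 0.4 kcal/mol bounds the change in eight pairs out of ten; ranking is possible in electronic energy for 198 pairs: in the zero-point-corrected energy the ranking comes out the same in 193, opposite in none, too close to call in 5; this pair is part of that count.

On a further pair from this class, the difference in electronic energy serves as the estimate in the zero-point-corrected energy, to within 0.4 kcal/mol eight times out of ten; in 193 of the 198 ranked pairs the lower member stays the same; single reaction energies are shifted at least twice as much, 1.1 kcal/mol against 0.2 kcal/mol in the median; the counts compare one setting with the other and give no verdict on the harmonic treatment.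

Held against that rule, this pair's difference changes by 0.2 kcal/mol, within the rule's 0.4 kcal/mol; the 4-chlorophenyl member stays the lower member, in electronic energy and in the zero-point-corrected energy.

How often such an estimate holds was counted on some computed cases of the class; for further cases it may hold less often.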